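`FC(F)(F)[C:5]#[N+:6][O-:3].O=C1C=CC(=O)[CH:4]=[C:1]1F`

The ring of reacting atoms at the saddle point has five atoms: C5, N6, O3, C4 and C1. I sort them by molecule. One molecule, `[O-:3][N+:6]#[C:5]C(F)(F)F`, brings three of them in a row. C5 carries the trifluoromethyl group and is triply bonded to N6. N6 has the formal plus charge, and O3 on it has the formal minus charge. The other molecule, `O=C1C=CC(=O)[C:1](F)=[CH:4]1`, brings the remaining two. Its six-membered ring holds two carbonyl groups and two carbon-carbon double bonds. C1 carries the fluorine, C4 carries a hydrogen, and one of those double bonds joins them.

Now the changes. Two bonds form: C5-C1 and O3-C4. C5-N6 drops to a double bond. C1-C4 drops to a single bond. The product is `O=C1C=CC(=O)[C@:1]2(F)[C:5](C(F)(F)F)=[N:6][O:3][C@H:4]12`, with the fluorine still on C1 and the trifluoromethyl group still on C5.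

The step drawn here, read from left to right, is a 1,3-dipolar cycloaddition of a nitrile oxide to an alkene.

I want the energies of this one saddle point. It and the minima on both sides were optimised at B3LYP-D3(BJ)/def2-SVP. Every other level here is a single point on those structures. How high is the barrier at the level of the optimisation? What do the other levels give for the same saddle point? In which direction does each differ, and by how much?

The level is B3LYP-D3(BJ)/def2-SVP in the gas phase and the energies are given in electronic energy, unless something else is named; a barrier is counted from the separated molecules. I begin with the optimisation itself. The saddle point stands at a barrier of 10.3 kcal/mol in electronic energy above the separated molecules at B3LYP-D3(BJ)/def2-SVP in the gas phase. Next I keep the functional and change the basis set. That single point gives a barrier of 14.2 kcal/mol in electronic energy above the separated molecules at B3LYP-D3(BJ)/def2-TZVP//B3LYP-D3(BJ)/def2-SVP in the gas phase. Then I return to the original basis set and change the functional. This single point gives a barrier of 14.1 kcal/mol in electronic energy above the separated molecules at ωB97X-D/def2-SVP//B3LYP-D3(BJ)/def2-SVP in the gas phase.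

Now the two ends of the step. Where does the product stand against the reactants? The optimised minima give a reaction energy of -33.6 kcal/mol in electronic energy between the separate, relaxed molecules of the two sides at B3LYP-D3(BJ)/def2-SVP in the gas phase. With the changed basis set, the single points give a reaction energy of -28.5 kcal/mol in electronic energy between the separate, relaxed molecules of the two sides at B3LYP-D3(BJ)/def2-TZVP//B3LYP-D3(BJ)/def2-SVP in the gas phase. With the changed functional, they give a reaction energy of -40.5 kcal/mol in electronic energy between the separate, relaxed molecules of the two sides at ωB97X-D/def2-SVP//B3LYP-D3(BJ)/def2-SVP in the gas phase.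

Back to the saddle point, for the shift at each level. I take the basis set again. Set against B3LYP-D3(BJ)/def2-SVP, B3LYP-D3(BJ)/def2-TZVP//B3LYP-D3(BJ)/def2-SVP raises the barrier, counted from the separated molecules, by 3.9 kcal/mol, both in electronic energy in the gas phase. Then I take the functional. Set against B3LYP-D3(BJ)/def2-SVP, ωB97X-D/def2-SVP//B3LYP-D3(BJ)/def2-SVP raises the barrier, counted from the separated molecules, by 3.9 kcal/mol, both in electronic energy in the gas phase. Outside that comparison, ωB97M-V/def2-TZVP, which benchmarks usually find more accurate, gives this step a reaction energy of -41.6 kcal/mol on the same geometries. ωB97M-V/def2-TZVP also gives this step a barrier of 15.0 kcal/mol, though it may overshoot there.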